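`c1ccc([C:9]2([N+:8](=[O:4])[O-:7])CCC[CH2:5]2)cc1>>[O:4]=[N:8][OH:7].c1ccc([C:9]2=[CH:5]CCC2)cc1`

`O=C(C(F)(F)F)[C:9]1([N+:8](=[O:4])[O-:7])CCC[CH2:5]1>>O=C(C(F)(F)F)[C:9]1=[CH:5]CCC1.[N:8](=[O:4])[OH:7]`

Read from left to right, both reactions drawn here are of one class: each is a five-centre loss of nitrous acid from a nitroalkane.

Same in the phenyl member and the trifluoroacetyl member: the frame is a saturated five-membered carbon ring, and one ring carbon holds a nitro group plus one further substituent. That carbon is C9. The nitro group is bonded to it through N8, which carries the oxygens O4 and O7. C5 is a ring neighbour of C9 and carries H5, the hydrogen that reacts. The remaining three ring carbons are plain methylene units, outside the drawn changes.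

In each member H5-O7 forms, while H5-C5 and C9-N8 break. C5-C9 rises to a double bond.

The one change is the group on C9. In the phenyl member it is a phenyl ring, bonded through one of its carbons. In the trifluoroacetyl member it is a carbonyl carbon bonded to C9, with its oxygen and a trifluoromethyl group. The varied group therefore stands directly on a reacting atom, and C5 lies one bond further off.

Each member gives two products: nitrous acid, built from O4, N8, O7 and H5, and a cyclopentene that keeps its phenyl or trifluoroacetyl group on C9.

At 1.0 kcal/mol or less a gap counts as too close to call; no structure is optimised anew in the solvent model: the geometries are the gas-phase ones; the barriers are given in electronic energy, all of them at B3LYP-D3(BJ)/def2-SVP; either member's barrier starts from the reactant at its lowest located minimum.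

In the gas phase the barrier is 36.4 kcal/mol for the phenyl member and 38.7 kcal/mol for the trifluoroacetyl member; the phenyl member's is the lower by 2.3 kcal/mol.

In a conductor-like polarizable continuum model of acetonitrile the calculation gives 34.7 kcal/mol for the phenyl member and 38.0 kcal/mol for the trifluoroacetyl member: the phenyl member has the lower barrier, by 3.3 kcal/mol.

With the change of medium the phenyl member's barrier moves by -1.7 kcal/mol and the trifluoroacetyl member's by -0.7 kcal/mol; taken as the trifluoroacetyl member's barrier less the phenyl member's, the gap is +2.3 kcal/mol in the gas phase and +3.3 kcal/mol in the conductor-like model of acetonitrile, a move of 1.0 kcal/mol.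

Taking the counted pairs of the class together, 88 pairs of 93 reactions, the same change of medium moves a barrier by 0.4 kcal/mol in the median and a pair's gap by 0.5 kcal/mol, sizes without sign; eight of ten gaps move by 1.0 kcal/mol or less; of the 46 pairs whose gap is called in the gas phase, the order in the conductor-like model of acetonitrile is the same in 40, the reverse in none and too close to call in 6; this pair is among those counted.

Should a further pair of this class come up, what the gap is in the gas phase serves as the estimate in the conductor-like model of acetonitrile, and eight of ten stay within 1.0 kcal/mol of that; a single barrier moves no further here than a gap: 0.4 kcal/mol in the median against 0.5 kcal/mol; these numbers leave aside how near the continuum model comes to the truth.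

The gap of this pair moves by 1.0 kcal/mol, which lies within the 1.0 kcal/mol that covers eight cases of ten; the order of the two holds, with the phenyl member the lower in the gas phase as in the conductor-like model of acetonitrile.

How often such an estimate holds was counted on some computed cases of the class; for further cases it may hold less often.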